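`COC(=O)[C:4]1(C(=O)OC)[CH2:6][N:9]1c1cccc(Cl)c1`

Two methyl ester groups sit on C4, a phenyl ring with a chlorine atom meta to the nitrogen sits on N9, and C6 carries two hydrogens: that much can be read off the step as drawn, `COC(=O)[C:4]1(C(=O)OC)[CH2:6][N:9]1c1cccc(Cl)c1>>COC(=O)[C-:4](C(=O)OC)[N+:9](c1cccc(Cl)c1)=[CH2:6]`. As drawn, from left to right, this step is a ring opening of an aziridine to an azomethine ylide.

The reactant is a neutral molecule with a three-membered ring of C4, C6 and N9. C4 is a quaternary carbon: its four bonds go to C6, to N9 and to the carbonyl carbons of the two esters. C6 is the only ring atom with hydrogens on it, a methylene group between the diester carbon and the nitrogen. N9 is a tertiary amine nitrogen, bonded to the two ring carbons and to the aryl ring, with no hydrogen of its own.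

Two bonds change. C4-C6 breaks, and this opens the ring. N9-C6 rises to a double bond. The third ring bond, which joins the nitrogen to the diester carbon, stays a single bond as drawn, and no new bond joins atoms that were apart in the reactant. One molecule goes in and one comes out, with the same atoms, so the product is an isomer of the reactant. The product is an open chain: C6 is now a methylene end doubly bonded to N9, N9 bears a formal positive charge, and C4 bears a formal negative charge and keeps both esters. The two formal charges sit on neighbouring atoms and cancel, so the product is neutral overall. The aryl ring and the ester groups take no part in the bond changes as drawn.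

Both barriers are electronic energies in the gas phase, counted from the reactant at its lowest located minimum, on geometries from B3LYP-D3(BJ)/def2-SVP. The barrier of this step: 28.9 kcal/mol at B3LYP-D3(BJ)/def2-SVP; 35.2 kcal/mol at ωB97M-V/def2-TZVP; the move, +6.3 kcal/mol. The class's own record, 57 steps computed alike: a median move of +8.1 kcal/mol, eight of ten from +7.3 kcal/mol to +8.3 kcal/mol: this step lies under the lower end of that span. In eight of ten or more of these steps the class's median, added to the barrier at B3LYP-D3(BJ)/def2-SVP, gave the barrier at ωB97M-V/def2-TZVP to within 0.8 kcal/mol: on a next step of the class computed alike allow for that much. For this step the sum is 37.0 kcal/mol and the barrier at ωB97M-V/def2-TZVP 35.2 kcal/mol: 1.8 kcal/mol apart, outside the allowance.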